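Bonds to make and break, read by their labels off `COB(OC)[C@@H]1[C@@H](C)[C@H:6]2[C:7](=O)[O:5][C@@H:4]1[CH:1]=[CH:3]2>>O=[C:7]=[O:5].COB(OC)[C@@H]1[C@@H](C)[CH:6]=[CH:3][CH:1]=[CH:4]1`. The step drawn here, read from left to right, is a retro-Diels-Alder loss of carbon dioxide from the bicyclic adduct of a 2-pyrone and an alkene.

Two bonds break, C6-C7 and C4-O5. No unbonded pair of atoms becomes bonded here; every other change sits on a bond already drawn. Note to self: get the skeleton straight. C4 and C6 are the bridgeheads of the reactant, each a ring carbon with one hydrogen, and three bridges of two atoms each join them. One bridge is the alkene: C1 and C3 are doubly bonded, each carries one hydrogen, C1 is attached to C4 and C3 to C6. The second is the ester link: C7 is attached to C6 and carries the carbonyl oxygen, and O5 is the ring oxygen between C7 and C4. The third bridge is two unlabelled saturated carbons, each with one hydrogen. The one attached to C4 carries the dimethoxyboryl group, bonded through boron, and the one attached to C6 carries a methyl group. Any two bridges plus the bridgeheads make a six-membered ring, three such rings in all.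

Now the changes. With C6-C7 and C4-O5 broken, the ester bridge departs as one unit. O5-C7 rises to a double bond, and with the carbonyl oxygen already on C7 that unit is carbon dioxide. In the carbon skeleton, C6-C3 rises to a double bond, C1-C4 rises to a double bond, and C3-C1 drops to a single bond. New in the remaining molecule is a single six-membered carbon ring, a cyclohexadiene, in which C4 and C6 each bear one hydrogen and no longer any link to the ester atoms. No bond at boron changes, and the methyl group stays on its ring carbon.

B3LYP-D3(BJ)/def2-SVP for energies, geometries and harmonic frequencies alike, an ideal gas at 298.15 K and 1 atm; in this class one molecule passes through the saddle point, and barriers count from the reactant at its lowest located minimum. Added here are the changes in zero-point energy and thermal enthalpy and the entropy term, which is minus the temperature times the change in entropy. 30.1 kcal/mol in electronic energy, 27.0 kcal/mol in free energy: a correction of -3.1 kcal/mol. The entropy term alone comes to -1.0 kcal/mol: a single molecule keeps its translation and nearly all its rotation on the way to the saddle point. 59 reactions counted for the class: a median correction of -3.1 kcal/mol, four in five between -3.6 kcal/mol and -2.7 kcal/mol; here it lies inside that range. Among these reactions a correction of -3.1 kcal/mol brought the electronic barrier to the one in free energy, within a margin of 0.5 kcal/mol, in at least four cases in five. Here: 27.0 kcal/mol with the median correction, 27.0 kcal/mol by the calculation: 0.0 kcal/mol apart, inside the margin. B3LYP-D3(BJ)/def2-SVP puts this step's electronic barrier too low: on the same geometries ωB97M-V/def2-TZVP gives 37.4 kcal/mol.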